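`COC(OC)[C:1]1=[CH:3][CH:4]=[CH:7][C@@H:2]1[B:8](C)C>>COC(OC)[C:1]1=[CH:2][C@@H:7]([B:8](C)C)[CH:4]=[CH:3]1`

`C[B:8](C)[C@H:2]1[CH:7]=[CH:4][CH:3]=[C:1]1Br>>C[B:8](C)[C@@H:7]1[CH:2]=[C:1](Br)[CH:3]=[CH:4]1`

One class holds both reactions shown: taken from left to right as drawn, either one is a [1,5]-sigmatropic shift of a boryl group around a cyclopentadiene ring.

Both reactions are built on one five-membered carbon ring carrying a boryl group with two methyl groups. The left-hand side of each is a cyclopentadiene with B8 on C2, the saturated ring carbon, and with C7 as the neighbour of C2 in the ring. The right-hand side of each is an isomer with B8 on C7, now the saturated ring carbon. For both members, B8-C7 is the new bond and B8-C2 is lost. In the ring, C2-C1 and C4-C3 rise to double bonds, while C3-C1 and C7-C4 drop to single bonds. The one changed group sits on C1: the dimethoxymethyl member has a carbon bearing two methoxy groups there, the bromo member a bromine atom. C1 is an atom whose ring bonds change, through C2-C1 and C3-C1. On the left-hand side, the group is on the ring atom next to C2, the carbon holding boron. On the right-hand side, C2 stands between C1 and C7, so the group is one ring atom removed from the carbon holding boron.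

Lower means more negative or less positive, and a lower member is named only where the two differ by more than 1.0 kcal/mol; what is compared throughout is the electronic reaction energy in the gas phase; the same structures, those optimised at B3LYP-D3(BJ)/def2-SVP, are used at both levels; a reaction energy is, for both members, the difference between the reactant and the product, each at its lowest located minimum, left-hand side subtracted from right-hand side.

Taken at M06-2X/def2-TZVP, the reaction energy is 2.4 kcal/mol in the dimethoxymethyl member's case and 1.0 kcal/mol in the bromo member's; the two differ by 1.4 kcal/mol, with the bromo member the lower.

The dimethoxymethyl member's reaction energy at ωB97M-V/def2-TZVP amounts to 2.6 kcal/mol, the bromo member's to 1.0 kcal/mol: the bromo member is lower in reaction energy by 1.6 kcal/mol.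

The difference, the bromo member's reaction energy less the dimethoxymethyl member's, is itself a reaction energy: that of a formal exchange, the bromo member's reaction run forwards and the dimethoxymethyl member's run backwards.

The step from M06-2X/def2-TZVP to ωB97M-V/def2-TZVP changes the reaction energy of the dimethoxymethyl member by +0.2 kcal/mol and that of the bromo member by 0.0 kcal/mol; with its sign, the difference is -1.4 kcal/mol before and -1.6 kcal/mol after the change, 0.2 kcal/mol apart.

For this class the count runs over 71 pairs, which draw on 53 reactions: a reaction energy shifts by 0.1 kcal/mol in the median, a difference by 0.2 kcal/mol (sizes only); eight in ten differences change by 0.3 kcal/mol at most; for the 40 pairs that can be ranked at M06-2X/def2-TZVP, the ranking at ωB97M-V/def2-TZVP is the same in 31, reversed in none and too close to call in 9; that count includes this pair.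

On a further pair from this class, no correction is applied: the difference at M06-2X/def2-TZVP is taken over at ωB97M-V/def2-TZVP, and eight times out of ten that misses by 0.3 kcal/mol or less; the ranking is kept in 31 of 40 ranked pairs; here the difference is no steadier than a single reaction energy, whose median shift is 0.1 kcal/mol against 0.2 kcal/mol; the 0.3 kcal/mol reflects how the differences scatter, not how accurate either level is.

The rule, applied to this pair, misses by 0.2 kcal/mol, within the 0.3 kcal/mol allowed; and the bromo member keeps the lower reaction energy from M06-2X/def2-TZVP to ωB97M-V/def2-TZVP.

How often such an estimate holds was counted on some computed cases of the class; for further cases it may hold less often.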